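The ring in which the bonds change holds five atoms, and the drawn reaction names them: `CC(=O)[CH:1]=[N+:7]=[N-:4].C[C:2](C)=[S:3]>>CC(=O)[C@@H:1]1[N:7]=[N:4][C:2](C)(C)[S:3]1`. As drawn, from left to right, this step is a 1,3-dipolar cycloaddition of a diazo compound to a thiocarbonyl group. On the left stands a chain of three atoms, C1, N7 and N4. C1 carries one hydrogen and an acetyl group, N7 bears a formal positive charge, and N4, at the end of the chain, bears a formal negative charge. The partner has a double bond between C2 and S3, and C2 carries two methyl groups. In the product C1 is bonded to S3 and N4 to C2, so a ring closes that runs C1, N7, N4, C2, S3. Two bonds form, C1-S3 and N4-C2. The C1-N7 bond drops to a single bond, and S3-C2 drops to a single bond. N7-N4 is drawn double on both sides of the arrow. C1 keeps its hydrogen and its acetyl group and is a ring carbon in the product, bonded to N7 and S3. C2 keeps both methyl groups and is bonded to N4 and S3 in the ring. The formal charges on N7 and N4 are gone in the product. At the transition state the acetyl group is s-cis: the oxygen of its carbonyl group lies on the same side of its bond to C1 as the double bond C1-N7.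

What follows is electronic energy at B3LYP-D3(BJ)/def2-SVP in the gas phase wherever nothing else is named, with each barrier counted from the complex of the two partners. The bond orders are of Wiberg's kind, in the IAO basis and the charges are IAO charges. The path has a single stage. The two bonds to look at along it are C1-S3 and N4-C2. At 3% of the stretch of the path in which the bonds change the electronic energy at B3LYP-D3(BJ)/def2-SVP in the gas phase is 7.7 kcal/mol above the complex of the two partners, with C1-S3 at 2.85 Å (bond order 0.05), N4-C2 at 2.63 Å (0.06).

Where does the transition state lie? The transition state comes at 47% of the stretch of the path in which the bonds change. How far have the bond changes come there? Judged by how far the bond changes have come at the transition state, 37% on average (under 40% early, over 60% late), the transition state is early; the per cent of the stretch says where it lies on the way, which is another measure. What do C1-S3 and N4-C2 measure at that point? At 47% of the stretch of the path in which the bonds change the electronic energy at B3LYP-D3(BJ)/def2-SVP in the gas phase is 16.3 kcal/mol above the complex of the two partners, with C1-S3 at 2.45 Å (bond order 0.34), N4-C2 at 2.12 Å (0.37). For the step as a whole the calculation finds a barrier in electronic energy above the complex of the two partners at B3LYP-D3(BJ)/def2-SVP in the gas phase that comes to 16.3 kcal/mol. Right beside it stands a barrier in electronic energy above the complex of the two partners at ωB97M-V/def2-TZVP//B3LYP-D3(BJ)/def2-SVP in the gas phase that comes to 17.9 kcal/mol.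

Do C1-S3 and N4-C2 change together or one after the other? Along the path N4-C2 and C1-S3 change together. C1-S3 reaches half of its change at 57% of the stretch of the path in which the bonds change, and N4-C2 reaches half of its change at 57% of that stretch.

Further on, the atoms to look at are again C1, S3, N4 and C2. At 74% of the stretch of the path in which the bonds change the electronic energy at B3LYP-D3(BJ)/def2-SVP in the gas phase is 7.6 kcal/mol above the complex of the two partners, with C1-S3 at 2.18 Å (bond order 0.69), N4-C2 at 1.82 Å (0.71). The point at 74% of that stretch is not the path's end: its energy stands 18.8 kcal/mol above the minimum at the product end of the path. The calculation gives a reaction energy in electronic energy between the minima at the two ends of the path at B3LYP-D3(BJ)/def2-SVP in the gas phase that comes to -11.2 kcal/mol. With the geometries unchanged, a better level, ωB97M-V/def2-TZVP, gives this step a reaction energy of -19.0 kcal/mol.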